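`C[C:5]1(C)[CH:6]=[C:2](c2cc(F)cc(F)c2)[CH:7]=[CH:1][S:3]1>>C[C:5](C)=[CH:6]/[C:2](c1cc(F)cc(F)c1)=[CH:7]\[CH:1]=[S:3]`

`CC(C)(C)[C:2]1=[CH:6][C:5](C)(C)[S:3][CH:1]=[CH:7]1>>CC(C)(C)/[C:2]([CH:6]=[C:5](C)C)=[CH:7]/[CH:1]=[S:3]`

Read from left to right, both reactions drawn here are of one class: each is a six-electron ring opening of a 2H-thiopyran, in which the bond from sulfur to the saturated ring carbon breaks, to an open-chain thiocarbonyl compound with a cis middle double bond.

In both reactions the reacting atoms carry the same labels and the same bonds change. Each reactant is a six-membered ring of one sulfur and five carbon atoms, running S3, C1, C7, C2, C6, C5 and back to S3. C5 is the saturated ring carbon and bears two methyl groups; C1, C7 and C6 each bear one hydrogen. The ring holds two carbon-carbon double bonds, C7-C1 and C6-C2, joined through the single bond C2-C7. One bond breaks, S3-C5, and no bond forms between atoms that were previously unbonded. Along the remaining chain, S3-C1 rises to a double bond, C7-C1 drops to a single bond, C2-C7 rises to a double bond, C6-C2 drops to a single bond, and C5-C6 rises to a double bond. The one group that differs stands on C2: a phenyl ring with two fluorine atoms in the 3,5-difluorophenyl member, a carbon with three methyl groups in the tert-butyl member. C2 lies three bonds from S3 in either direction around the ring and two bonds from C5, so it belongs to neither end of the breaking bond, while both of its ring bonds, C6-C2 and C2-C7, change order. Each product is an open chain with a thiocarbonyl group at one end, S3 doubly bonded to C1, and at the other end C5, still bearing its two methyl groups and doubly bonded to C6.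

A barrier means, for both members, the height above the reactant at its lowest located minimum; the level and the medium stay the same throughout: B3LYP-D3(BJ)/def2-SVP, in the gas phase; both kinds of energy are asked on one set of geometries, optimised at B3LYP-D3(BJ)/def2-SVP, with the harmonic frequencies from there; two barriers that lie 1.0 kcal/mol or less apart count as too close to call; the free energies are for 298.15 K, each molecule taken as an ideal gas at 1 atm.

In electronic energy, the 3,5-difluorophenyl member has a barrier of 21.6 kcal/mol and the tert-butyl member one of 23.1 kcal/mol; between the two lies a gap of 1.5 kcal/mol, the 3,5-difluorophenyl member being the lower.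

The 3,5-difluorophenyl member's barrier stands at 20.1 kcal/mol and the tert-butyl member's at 21.3 kcal/mol in free energy; the gap is 1.2 kcal/mol, and the lower barrier is the 3,5-difluorophenyl member's.

The change from electronic energy to free energy moves the 3,5-difluorophenyl member's barrier by -1.5 kcal/mol and the tert-butyl member's by -1.8 kcal/mol; taken as the tert-butyl member's barrier less the 3,5-difluorophenyl member's, the gap is +1.5 kcal/mol in electronic energy and +1.2 kcal/mol in free energy, a move of 0.3 kcal/mol.

Among 263 counted pairs that 242 reactions of the class form, the median size of a barrier's move is 1.6 kcal/mol, that of a gap's move 0.2 kcal/mol; 0.7 kcal/mol or less holds for eight of ten gaps; counted over the 160 pairs whose gap is called in electronic energy: the same order in free energy in 150, the other order in none, too close to call in 10; the count holds this pair too.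

Turning to a further pair of the class, the gap in electronic energy stands for the gap in free energy, give or take 0.7 kcal/mol in eight cases of ten; the barriers themselves move at least twice as far: 1.6 kcal/mol in the median against 0.2 kcal/mol; how true the harmonic treatment is lies outside these numbers.

Worked on this pair: a move of 0.3 kcal/mol, within the 0.7 kcal/mol that eight of ten keep; and the order stands: the lower barrier is the 3,5-difluorophenyl member's in electronic energy and in free energy.

How often such an estimate holds was counted on some computed cases of the class; for further cases it may hold less often.

Outside that comparison, on the same geometries, the more reliable ωB97M-V/def2-TZVP gives electronic barriers of 30.2 kcal/mol for the 3,5-difluorophenyl member and 31.4 kcal/mol for the tert-butyl member.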